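What changes between the two sides of this step, and what can the numbers tell me about it?

Start with the drawing: `c1cncc(C[C:1](Cc2cccnc2)=[O+:3][O-:2])c1>>c1cncc(C[C:1]2(Cc3cccnc3)[O:2][O:3]2)c1`. On the left, C1 carries two identical groups, each a methylene carbon bonded to position three of a pyridine ring. The third neighbour of C1 is O3, joined to it by a double bond. O3 carries a formal positive charge and is bonded in turn to O2, which carries a formal negative charge and ends the chain. On this side O2 has O3 as its one neighbour, and C1 and O2 share no bond. C1 bears no hydrogen, and neither oxygen bears a substituent of its own. The step drawn here, read from left to right, is a closure of a carbonyl oxide to a dioxirane.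

The right side holds the same atoms, and the two species are isomers. Its centre is a three-membered ring made of one carbon and two oxygen atoms. The new bond is C1-O2, and it closes that ring. Of the bonds drawn on the left, the one that is gone is the second link between C1 and O3: C1-O3 drops to a single bond. C1 has four neighbours on the right: the two methylene carbons, O2 and O3. O2 and O3 each have two neighbours, C1 and each other, and both formal charges are gone.

Reaction energies are differences between the reactant and the product, each at its lowest located minimum; one set of geometries, optimised at B3LYP-D3(BJ)/def2-SVP, serves both levels; electronic energies in the gas phase are used throughout. The reaction energy of this step is -24.5 kcal/mol at M06-2X/def2-TZVP, -23.3 kcal/mol at ωB97M-V/def2-TZVP; that is a shift of +1.2 kcal/mol. For this class (32 counted steps), the shift has a median of +1.3 kcal/mol, eight of ten from +1.0 kcal/mol to +1.4 kcal/mol; this step, one of those counted, lies inside that span. With a further step of this class in hand, the estimate of the reaction energy at ωB97M-V/def2-TZVP is the value at M06-2X/def2-TZVP plus 1.3 kcal/mol, usually to within 0.3 kcal/mol, that span's farthest reach from its median; it is the shift's spread that the margin measures: how near either level comes to the true value is another matter. For this step the rule yields -24.5 kcal/mol plus 1.3 kcal/mol, that is -23.2 kcal/mol, where ωB97M-V/def2-TZVP gives -23.3 kcal/mol; the difference, 0.1 kcal/mol, is inside the margin; if the 1.3 kcal/mol is left out, the gap comes to 1.2 kcal/mol.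

How often such an estimate holds was counted on some computed cases of the class; for further cases it may hold less often.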